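Notes on this step, for later. The forecaster could see the two structures, the bonds that change, the level and the medium; it could see no number of the calculation and nothing of the saddle point.

The reaction as drawn: `C[Si](C)(C)[C@H:1]1[C:3](=O)[CH:6]=[C:8]1C(F)F>>C[Si](C)(C)/[CH:1]=[C:8](/C(F)F)[CH:6]=[C:3]=O`.

As drawn, from left to right, this step is an electrocyclic ring opening of a cyclobutenone to a vinylketene.

The reactant is a four-membered ring with one carbonyl group. Going round it, the atoms are C1, C3, C6 and C8. C1 carries the trimethylsilyl group and one hydrogen, C3 is the carbonyl carbon, C6 carries a hydrogen, and C8 carries the difluoromethyl group, with a double bond between C6 and C8. In the product the ring is gone, and an open chain runs from C1 through C8 and C6 to C3. C3-C1 breaks. C8-C1 rises to a double bond, C6-C8 drops to a single bond and C3-C6 rises to a double bond, so C3 ends up doubly bonded to both C6 and its oxygen.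

The forecaster reasoned that the pi system would rearrange in concert with the one cleavage. It reasoned that losing the ring and gaining a conjugated chain would make the step accessible. The forecaster expected the trimethylsilyl group on C1 to rotate inward. It thought silicon should tolerate this direction because low-lying empty orbitals on silicon would accept density from the breaking bond. The forecaster assumed that the difluoromethyl group on C8 would leave the mechanism unchanged. The forecaster inferred one definite figure for the barrier from these points.

The forecaster reasoned that C3-C1 should be stretched well beyond a normal single bond at the transition state, but that it should still be far from cleaved. It argued that the pi reorganization would have to be substantially advanced before the bond could let go. The forecaster expected bond breaking and rotation to have come equally far at that point. It concluded that the transition state should sit centrally between reactant and product.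

Now the calculation. The path has a single stage. Energies come next, and the level is ωB97X-D/def2-SVP//B3LYP-D3(BJ)/def2-SVP in the gas phase and the energies are given in electronic energy, unless something else is named; a barrier is counted from the minimum at the reactant end of the path. The step carries a 4.0 kcal/mol reaction energy in electronic energy between the minima at the two ends of the path at ωB97X-D/def2-SVP//B3LYP-D3(BJ)/def2-SVP in the gas phase.

How much does a surrounding continuum move the climb? Going from the gas phase to the SMD (solvation model based on density) continuum model of acetonitrile at B3LYP-D3(BJ)/def2-SVP, in electronic energy, raises the barrier, counted from the reactant at its lowest located minimum, by 1.2 kcal/mol. Then the other solvent: going from the gas phase to the SMD (solvation model based on density) continuum model of toluene at B3LYP-D3(BJ)/def2-SVP, in electronic energy, moves the barrier, counted from the reactant at its lowest located minimum, by 1.0 kcal/mol, which counts as about the same. Now the spread over functionals and basis sets: keeping the structures of the saddle point and of the minima on both sides as B3LYP-D3(BJ)/def2-SVP gave them, the barrier in electronic energy above the minimum at the reactant end of the path in the gas phase is 23.9 kcal/mol at B3LYP-D3(BJ)/def2-SVP, 26.9 kcal/mol at PBE0-D3(BJ)/def2-SVP, 24.1 kcal/mol at PBE0-D3(BJ)/def2-TZVP, 25.7 kcal/mol at ωB97M-V/def2-TZVP and 29.5 kcal/mol at ωB97X-D/def2-SVP. The blind forecast of 27.0 kcal/mol for the barrier in electronic energy above the minimum at the reactant end of the path at ωB97X-D/def2-SVP//B3LYP-D3(BJ)/def2-SVP in the gas phase lies 2.5 kcal/mol under the calculated value.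

Next come the geometry and the electrons. Charges are IAO charges and bond orders are Wiberg bond orders in the IAO basis, at B3LYP-D3(BJ)/def2-SVP. The breaking bond shows C3-C1 at 1.57 Å at the reactant end of the path, and next comes C3-C1 at 2.17 Å at the transition state. The forecast of 2.10 Å for C3-C1 is 0.07 Å shorter than the calculated value and counts as a hit.

The two ends of that bond carry a charge of 0.39 e on C3 at the reactant end of the path and a charge of -0.44 e on C1. Next come a charge of 0.41 e on C3 at the transition state and a charge of -0.50 e on C1.

How far has each bond come? The breaking bond stands as C3-C1 with a bond order of 0.40. The other three show C3-C6 with a bond order of 1.33, C8-C1 with a bond order of 1.35 and C6-C8 with a bond order of 1.39. C3-C1 stands at 60% of its change in bond order. As for where the saddle point sits on the path, the blind forecast that the transition state would be central does not hold: the saddle point is late. A path's ends need not be the lowest conformers: between the lowest located minima of the two sides, ωB97M-V/def2-TZVP gives an electronic reaction energy of -2.5 kcal/mol, so the reaction as a whole is downhill.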